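Exam question: at which point of its path does the saddle point of this step lie, and where does that point stand among the steps of its class?

The carbonyl oxide `[CH2:1]=[O+:3][O-:5]` is a chain of three heavy atoms. C1 is a methylene end: it carries two hydrogens and no further group, and its single heavy neighbour is O3. O3, the central atom, carries the formal positive charge and bears no hydrogen. O5 is the terminal oxygen; it carries the formal negative charge, is bonded to O3 alone and bears no group of its own. The same O3 stands next to both C1 and O5, and links the two ends of the chain. The second molecule `[OH2:7]` is water: O7 bears H7 and one further hydrogen. No carbon substituent sits on C1, O3, O5 or O7, and C1 is the one carbon atom in the whole step.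

The reaction as drawn is `[CH2:1]=[O+:3][O-:5].[OH2:7]>>[CH2:1]([O:3][OH:5])[OH:7]`. The step drawn here, read from left to right, is a gas-phase addition of the O-H bond of a single water or alcohol molecule across a carbonyl oxide.

Two bonds form and one breaks. C1-O7 forms: the oxygen of the water molecule attaches to the methylene end. O7-H7 breaks and O5-H7 forms, and H7 passes from O7 to the terminal oxygen O5. The two ends of the carbonyl oxide thus take up the two fragments of the water molecule: the hydroxy group around O7 goes to C1 at one end, and H7 goes to O5 at the other. C1-O3, drawn double in the carbonyl oxide, drops to a single bond. O3 and O5 stay bonded to each other on both sides of the drawing. The product `[CH2:1]([O:3][OH:5])[OH:7]` is one neutral molecule that holds all the atoms of both reactants: C1 keeps its two hydrogens and now bears two oxygen groups, the hydroxy group around O7 and the hydroperoxy group made up of O3, O5 and H7.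

How far a bond has come means the share that it has made of its change in Wiberg bond order between the path's two ends; energies are electronic, at B3LYP-D3(BJ)/def2-SVP, in the gas phase, counted from the complex of the two partners. 5.5 kcal/mol is the barrier, -39.6 kcal/mol the reaction energy. At the saddle point C1-O7 measures 2.03 Å (bond order 0.34), O5-H7 measures 1.53 Å (bond order 0.24) and O7-H7 measures 1.05 Å (bond order 0.65). 23%: so far, on the mean, the three forming and breaking bonds have come at the saddle point; over 79 steps of the class, computed alike, the median is 27%, and the middle eight tenths run from 20% to 32%: this step lies inside that span. These steps split at their median reaction energy, -31.0 kcal/mol: the more downhill half has its saddle points at a median of 23%, the other half at 29%: in this class the bonds have come less far at the saddle points of the more downhill steps; this step is of the more downhill half. Its class beside two others computed alike, in the order of their median reaction energies; each gives that median and the median of how far the bonds have come at the saddle points: 417 steps of the kind a 1,3-dipolar cycloaddition of an azimine to an alkyne: -50.3 kcal/mol, 30%; this step's own class, 79 steps: -31.0 kcal/mol, 27%; 36 steps of the kind a [2+2] cycloreversion of a beta-lactam to an alkene and an isocyanate: +13.8 kcal/mol, 66%. Within 7 points of the median of this step's class: there lie eight of ten or more of its steps, and so much a next step of the class has to allow for; less far the more downhill that next step is.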